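`CO[C:6]1=[C:1](Cl)[C@@H:3]2CC[C@H:7]1[C:4]2=[O:2]`

Which of the bonds C3-C4, C7-C4, C3-C1, C6-C7, C1-C6 and C4-O2 have to be broken, and which made, in `CO[C:6]1=[C:1](Cl)[C@@H:3]2CC[C@H:7]1[C:4]2=[O:2]>>CO[C:6]1=[CH:7]CC[CH:3]=[C:1]1Cl.[C-:4]#[O+:2]`? As drawn, from left to right, this step is a cheletropic loss of carbon monoxide from a cyclic ketone to a diene.

What is the reactant? It is a bicyclic ketone with seven carbons in its ring system. A six-membered ring runs through C3, C1, C6, C7 and two methylene groups. The carbonyl carbon C4 spans that ring between C3 and C7, and this closes two five-membered rings. C3 and C7 are the bridgeheads, each bearing one hydrogen. C1 and C6 are joined by the ring's double bond, with chlorine on C1 and a methoxy group on C6.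

What is lost? Two bonds break, C3-C4 and C7-C4. They are the two bonds that tie C4 to the rest of the ring system, and C4 has no other carbon neighbour. No pair of atoms that was unbonded becomes bonded.

What becomes of the bonds that remain? C3-C1 rises to a double bond. C6-C7 rises to a double bond. C1-C6 drops to a single bond. C4-O2 is drawn double in the ketone and triple in the small product, with a formal negative charge on C4 and a formal positive charge on O2.

What comes out? The six-membered ring remains as the diene `CO[C:6]1=[CH:7]CC[CH:3]=[C:1]1Cl`, with its chlorine on C1 and its methoxy group on C6. C3 and C7, the two stereocentres drawn in the reactant, are now alkene carbons with one hydrogen each. C4 departs with O2 as `[C-]#[O+]`.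

Barriers from the reactant at its lowest located minimum, in electronic energy, in the gas phase, on geometries optimised at B3LYP-D3(BJ)/def2-SVP. +2.4 kcal/mol: by so much this step's barrier moves from M06-2X/def2-TZVP, 35.6 kcal/mol, to ωB97M-V/def2-TZVP, 38.0 kcal/mol. In its class, 378 steps computed alike, the same change comes to +2.4 kcal/mol in the median and to between +2.0 kcal/mol and +2.7 kcal/mol in eight of ten: this step lies inside that span. The barrier at M06-2X/def2-TZVP with the class's median added came within 0.4 kcal/mol of the barrier at ωB97M-V/def2-TZVP in eight of ten or more of these steps: allow for as much on a next step of the class. For this step the sum is 38.0 kcal/mol and the barrier at ωB97M-V/def2-TZVP 38.0 kcal/mol: 0.0 kcal/mol apart, within the allowance.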